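The bonds to be made and broken are drawn in `CCC[C:1](=[CH2:3])[CH2:4][Se@:9](C)=[O:5]>>CCC[C:1]([CH2:3][O:5][Se:9]C)=[CH2:4]`: C3-O5 forms and C4-Se9 breaks. As drawn, from left to right, this step is a [2,3]-sigmatropic rearrangement of an allylic sulfoxide or selenoxide (the Mislow-Evans type). The reactant is a selenoxide: Se9 carries a methyl group, a double bond to O5 and the allylic methylene carbon C4, and it is drawn as a stereocentre. C4 is joined to C1, which bears a propyl chain and a double bond to the terminal methylene carbon C3. The product is an allylic selenenate ester, in which O5 is singly bonded to C3 and to Se9. Se9-O5 drops to a single bond. C3-C1 drops to a single bond, and C1-C4 rises to a double bond. On the product side, C4 is the terminal methylene carbon and C3 is the methylene carbon bearing oxygen. Se9 has two neighbours there, O5 and the methyl carbon, and no stereocentre is drawn at it. Only the level of the energy changes: the geometries are those of B3LYP-D3(BJ)/def2-SVP; reaction energies are differences between the reactant and the product, each at its lowest located minimum; electronic energies in the gas phase are used throughout. This step's reaction energy is -17.4 kcal/mol at B3LYP-D3(BJ)/def2-SVP and -13.9 kcal/mol at ωB97M-V/def2-TZVP, a shift of +3.5 kcal/mol. In this class, with 139 steps counted, the shift has a median of +8.8 kcal/mol, eight of ten from +2.1 kcal/mol to +10.7 kcal/mol; this step, one of those counted, lies inside that span. With a further step of this class in hand, the class's rule gives its reaction energy at ωB97M-V/def2-TZVP as the one at B3LYP-D3(BJ)/def2-SVP plus 8.8 kcal/mol, give or take 6.7 kcal/mol, as far as that span reaches from the median; the margin tells how well the one level can stand in for the other in this class, not how accurate either is. On this step: -17.4 kcal/mol plus 8.8 kcal/mol gives -8.6 kcal/mol; at ωB97M-V/def2-TZVP the calculation gives -13.9 kcal/mol; 5.3 kcal/mol apart, inside the margin.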